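Notes to self on the rearrangement of `[CH2:2]=[CH:9][O:8][CH2:3][C:5](=[CH2:1])C(C)C` to `C=C(CCC=O)C(C)C`, forecast against calculation.

What the forecaster could see was the two structures, the list of bonds that change, and the fact that the six reacting atoms C1, C5, C3, O8, C9 and C2 make a ring of boat shape at the transition state. What it did not have was any energy, any length or any bond order. With labels the step reads `CC(C)[C:5]([CH2:3][O:8][CH:9]=[CH2:2])=[CH2:1]>>CC(C)[C:5](=[CH2:3])[CH2:1][CH2:2][CH:9]=[O:8]`. Reading that off as drawn: C2-C1 forms and O8-C3 breaks. C9-O8 rises to a double bond and C3-C5 rises to a double bond. C2-C9 drops to a single bond and C5-C1 drops to a single bond. The isopropyl group stands on C5, the middle carbon of the allyl part, and an enol ether ends up as an aldehyde.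

Now the reasoning behind the guesses. The forecaster reasoned that a group on the middle carbon would do little to the electronic demands of the shift. The forecaster thought that a chair path would be the easier one, so the boat should pay an extra penalty on the barrier. For the geometry, the forecaster pictured a boat of somewhat dissociative character, in which the breaking carbon-oxygen bond would be stretched while the forming carbon-carbon bond would still be long. The forecaster argued that replacing a carbon-carbon double bond by a carbon-oxygen double bond should release energy, which it thought would speak against a late transition state. The forecaster assumed that bond making and bond breaking would go roughly in step, and it reasoned from there to a central transition state.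

On to the calculation, geometry to begin with. The saddle point has a single imaginary frequency of 421i cm-1, so the next thing to ask is where the two key bonds stand in it. The optimised structure has a C2-C1 distance of 2.43 Å at the transition state, against a C2-C1 distance of 1.55 Å at the product end of the path. The blind forecast of 2.28 Å for C2-C1 at the transition state is 0.15 Å shorter than the calculated value and counts as a hit. The ether bond starts from an O8-C3 distance of 1.42 Å at the reactant end of the path and stands at an O8-C3 distance of 1.96 Å at the transition state. On that bond, the forecast of 1.95 Å for O8-C3 is 0.01 Å shorter than the calculated value and counts as a hit.

How far have the bonds come in terms of bond order? A convention is needed here: by bond order is meant the Wiberg bond order in the IAO basis, by charge the IAO charge, at B3LYP-D3(BJ)/def2-SVP. The two key bonds show a bond order of 0.29 for C2-C1 at the transition state and a bond order of 0.41 for O8-C3. Counted as progress, C2-C1 has covered 29% of the way to its product bond order, and O8-C3 has covered 57% of the way to its product bond order. By this measure bond breaking runs ahead of bond making, so the two are less in step than the forecaster assumed. For the pair, on average the two forming and breaking bonds stand at 43% of their change in bond order. As to where the saddle point lies on the path, the blind forecast that the transition state would be central holds: this is a central transition state.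

The four bonds of the ring that only change order are worth noting for later: a bond order of 1.40 for C9-O8 at the transition state, a bond order of 1.37 for C3-C5 and a bond order of 1.53 for C2-C9. The remaining one carries a bond order of 1.52 for C5-C1. For the course of the whole path, along the path the bonds change in one stage.

Finally the energies, and again a convention comes in front: what follows is electronic energy at ωB97M-V/def2-TZVP on geometries from B3LYP-D3(BJ)/def2-SVP in the gas phase wherever nothing else is named, with each barrier counted from the minimum at the reactant end of the path. Between the two ends the calculation finds a -14.7 kcal/mol reaction energy in electronic energy between the minima at the two ends of the path at ωB97M-V/def2-TZVP//B3LYP-D3(BJ)/def2-SVP in the gas phase. The climb to the boat saddle point comes out as a barrier of 37.8 kcal/mol in electronic energy above the minimum at the reactant end of the path at ωB97M-V/def2-TZVP//B3LYP-D3(BJ)/def2-SVP in the gas phase. The blind forecast of 35.0 kcal/mol for the barrier in electronic energy above the minimum at the reactant end of the path at ωB97M-V/def2-TZVP//B3LYP-D3(BJ)/def2-SVP in the gas phase lies 2.8 kcal/mol under the calculated value.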